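Let us start at the reactant end of the path, where you have two separate molecules side by side. One is `[CH:1]#[N+:8][NH-:5]`, a chain of three heavy atoms: the carbon C1, the positively charged nitrogen N8 in the middle, and the negatively charged nitrogen N5 at the other end. The other is `C[C:3](C1CC1)=[CH2:6]`, an alkene whose carbon C3 carries a methyl group and a cyclopropyl ring, while C6 is a plain methylene end.

Now look at the product, `C[C@:3]1(C2CC2)[CH:1]=[N:8][NH:5][CH2:6]1`. What has to happen to get there? Two bonds form. C1-C3 is a new bond between the carbon end of the chain and the substituted alkene carbon. N5-C6 is a new bond between the terminal nitrogen and the methylene end. In the drawing, C1-N8 goes from triple to double, and C3-C6 drops to a single bond. The product ring as drawn has five members, and C3 in it holds four carbon neighbours.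

At the transition state the reacting atoms C1, N8, N5, C6 and C3 form a ring of five atoms. That leaves you with three questions. Where along the path does the transition state lie? How high is it? And at which places on the path does each of the two new bonds reach the middle of its change?

Two conventions, and then we walk. On the bonding side, bond orders are Wiberg bond orders in the IAO basis. On the energy side, barriers are counted from the complex of the two partners; unless something else is named they are given in electronic energy, in the gas phase, at B3LYP-D3(BJ)/def2-SVP.

Look at the two gaps that have to close, carbon to carbon and nitrogen to carbon. 2% into the stretch of the path in which the bonds change, the electronic energy at B3LYP-D3(BJ)/def2-SVP in the gas phase stands at 8.7 kcal/mol above the complex of the two partners; C1-C3 is 2.65 Å long (bond order 0.06), N5-C6 is 2.68 Å long (0.06).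

Where is the top of the climb? In the calculation, the transition state comes at 33% of the stretch of the path in which the bonds change, and judged by how far the bond changes have come, the transition state is early. What do the two gaps look like there? 33% into the stretch of the path in which the bonds change, the electronic energy at B3LYP-D3(BJ)/def2-SVP in the gas phase stands at 13.8 kcal/mol above the complex of the two partners; C1-C3 is 2.28 Å long (bond order 0.26), N5-C6 is 2.40 Å long (0.24).

How high is that top? The path's own level yields a barrier in electronic energy above the complex of the two partners at B3LYP-D3(BJ)/def2-SVP in the gas phase that comes to 13.8 kcal/mol. A second energy on the same geometries gives a barrier in electronic energy above the complex of the two partners at ωB97M-V/def2-TZVP//B3LYP-D3(BJ)/def2-SVP in the gas phase that comes to 15.5 kcal/mol.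

Is there any stop on the way across? The computed profile says the path has a single stage.

Now keep your eye on each new bond in turn beyond the saddle point. For the carbon-carbon contact, C1-C3 reaches half of its change at 49% of the stretch of the path in which the bonds change. For the nitrogen-carbon contact, N5-C6 reaches half of its change at 53% of that stretch.

Finally go to the product end and look once again at the same two distances, now inside the closed ring, and at the energy that goes with them. 97% into the stretch of the path in which the bonds change, the electronic energy at B3LYP-D3(BJ)/def2-SVP in the gas phase stands at 37.7 kcal/mol below the complex of the two partners; C1-C3 is 1.59 Å long (bond order 0.93), N5-C6 is 1.71 Å long (0.90).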